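`C[C:3]1=[CH:8][CH2:7][S:6](=O)(=O)[CH2:10][CH:4]=[C:9]1c1ccncc1`

What has to happen at C7-S6 and C10-S6? Look at the reaction: `C[C:3]1=[CH:8][CH2:7][S:6](=O)(=O)[CH2:10][CH:4]=[C:9]1c1ccncc1>>C/[C:3]([CH:8]=[CH2:7])=[C:9](\c1ccncc1)[CH:4]=[CH2:10].O=[S:6]=O`. As drawn, from left to right, this step is a cheletropic loss of sulfur dioxide from a 2,7-dihydrothiepine 1,1-dioxide to a hexa-1,3,5-triene whose middle double bond is cis along the chain. In the triene that forms, the chain runs cis through the middle double bond, so the two other groups on that bond, one of them a methyl group, stand cis to each other; whether the bond is labelled E or Z depends only on the priority ranks of its groups.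

What do you have in front of you? The reactant is a seven-membered ring of six carbons and one sulfur, running S6, C7, C8, C3, C9, C4, C10 and back to S6. S6 carries two doubly bonded oxygens and is bonded to two methylene carbons, C7 and C10. Between those two carbons lies the diene part of the ring: C8 bears one hydrogen and is double-bonded to C3, C4 bears one hydrogen and is double-bonded to C9, and a single bond links C3 and C9. What else sits at these atoms? C3 carries a methyl group, and C9 carries a pyridine ring, attached through the carbon opposite its nitrogen.

Which bonds are broken? C7-S6 and C10-S6 break, and S6 leaves with its two oxygens. And what is made? No new bond joins two atoms that were apart. C7-C8 rises to a double bond, C3-C9 rises to a double bond and C4-C10 rises to a double bond; C8-C3 drops to a single bond and C9-C4 drops to a single bond. The products are the triene `[CH2:7]=[CH:8]/[C:3](C)=[C:9](\[CH:4]=[CH2:10])c1ccncc1`, in which C7 and C10 are methylene ends bonded to no sulfur, and sulfur dioxide, `O=S=O`.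

In this class one molecule passes through the saddle point; level, geometries and harmonic frequencies: B3LYP-D3(BJ)/def2-SVP, gas phase; both barriers count from the reactant at its lowest located minimum. No vibration is ever at rest; what all of them keep at absolute zero is the zero-point energy, and its change enters the barrier. With zero-point energy the barrier of this step reads 20.3 kcal/mol, in electronic energy 23.3 kcal/mol: they differ by the correction, -3.0 kcal/mol. In the 109 steps counted for this class the median correction is -2.7 kcal/mol, four in five from -3.0 kcal/mol to -2.5 kcal/mol; this step's correction lies at the lower end of that range. With 2.7 kcal/mol taken off, the electronic barrier met the barrier with zero-point energy within 0.3 kcal/mol in at least four of five counted steps; the same serves for a further step of the class. Checked on this step itself: 20.6 kcal/mol from the rule, 20.3 kcal/mol from the calculation, a distance of 0.3 kcal/mol, inside the margin.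

How often such an estimate holds was counted on some computed cases of the class; for further cases it may hold less often.

B3LYP-D3(BJ)/def2-SVP puts this step's electronic barrier too low: on the same geometries ωB97M-V/def2-TZVP gives 40.1 kcal/mol.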